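Start with what you can read off the drawing, and with what sits on and next to the reacting atoms: `C[C:10]#[N+:2][N-:1][C:4](C(F)(F)F)=[C:5](C)[CH3:8]>>C/[CH:10]=[N:2]/[N:1]=[C:4](/C(F)(F)F)[C:5](C)=[CH2:8]`. As drawn, from left to right, this step is a [1,6] shift of hydrogen from a methyl group, cis to the dipole on the far carbon of the vinyl group, to the nitrile carbon of an N-vinyl nitrile imine, giving an azine. This shift is one of two rival steps of this nitrile imine, and this calculation does not show it to beat the other, ring closure to a 4H-pyrazole. What does each reacting atom carry in the reactant? You find C10 with a methyl group and a triple bond to N2, and N2 bears the formal positive charge. N1 bears the formal negative charge and links N2 to C4. C4 carries the trifluoromethyl group and a double bond to C5. C5 carries two methyl groups, and one of them is the group with C8, which holds H8. Which bonds must change? H8-C8 breaks and H8-C10 forms. What happens to the bonds in between? C8-C5 rises to a double bond, C4-N1 rises to a double bond, and C5-C4 drops to a single bond. N2-C10, drawn triple in the reactant, is drawn double in the product. And what is new in the product, as you read it? C8 is a methylene end on C5, and C10 bears the former H8 beside its methyl group. Barriers from the reactant at its lowest located minimum, in electronic energy, in the gas phase, on geometries optimised at B3LYP-D3(BJ)/def2-SVP. The barrier of this step: 23.7 kcal/mol at B3LYP/def2-SVP; 22.1 kcal/mol at B3LYP-D3(BJ)/def2-SVP; the move, -1.6 kcal/mol. In its class the 99 steps computed alike have a median move of -2.5 kcal/mol; the middle eight tenths reach from -3.3 kcal/mol to -0.9 kcal/mol: this step lies inside that span. Take what B3LYP/def2-SVP gives for the barrier of a next step computed alike, add the class's median, and the result estimates the B3LYP-D3(BJ)/def2-SVP barrier within an allowance of 1.6 kcal/mol: in the class itself that held for eight of ten or more of the steps. With nothing added this step's barriers at B3LYP/def2-SVP and at B3LYP-D3(BJ)/def2-SVP lie 1.6 kcal/mol apart; the sum with the median is 21.2 kcal/mol, 0.9 kcal/mol the distance left: within the allowance. This step is itself among the 99 steps counted.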